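Look at what is drawn, and you can read the groups straight off. Start with this reaction: `C/[N+:2]([CH2-:1])=[CH:3]/[C:6](C)=O.FC(F)(F)[CH:4]=[CH2:7]>>C[N:2]1[CH2:1][CH2:7][C@H:4](C(F)(F)F)[C@H:3]1[C:6](C)=O`. In the partner on the left, C1 is a methylene end, N2 in the middle carries a methyl group, and C3 carries the carbonyl carbon C6. In the alkene, C4 and C7 are joined by the double bond, and the trifluoromethyl group stands on C4. Now compare the second reaction: `C/[N+:2]([CH2-:1])=[CH:3]/[C:6](C)=O.C[CH:4]=[CH2:7]>>C[N:2]1[CH2:1][CH2:7][C@H:4](C)[C@H:3]1[C:6](C)=O`. What has changed? One group: a methyl group now stands on C4, and everything else is drawn as before.

Where does that group sit relative to the reacting atoms? Directly on one of them. C3-C4 forms at the carbon that carries it, and C1-C7 forms at the other end of the alkene. Each product holds a ring of five atoms.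

That leaves you three questions. What happens to the barrier? What happens to each new bond at the transition state? And where does each step end?

You need one convention from here on: energies are given in electronic energy at ωB97M-V/def2-TZVP//B3LYP-D3(BJ)/def2-SVP in the gas phase and a barrier is counted from the separated molecules, unless something else is named. In the calculation, going from the methyl member to the trifluoromethyl member lowers the barrier in electronic energy above the separated molecules at ωB97M-V/def2-TZVP//B3LYP-D3(BJ)/def2-SVP in the gas phase by 6.9 kcal/mol, from 6.7 kcal/mol to -0.2 kcal/mol. And where does each step end? The computed energies of the two sides give this comparison: the reaction energy in electronic energy between the separate, relaxed molecules of the two sides at ωB97M-V/def2-TZVP//B3LYP-D3(BJ)/def2-SVP in the gas phase for the trifluoromethyl member, -59.3 kcal/mol, is lower than that for the methyl member, -57.3 kcal/mol.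

Turn now to the transition states, where the transition state is early in both members. You need a second convention for the bonds: bond orders are Wiberg bond orders in the IAO basis, at B3LYP-D3(BJ)/def2-SVP. The group stands on C4. The bond to ask about is C3-C4, and you can take the overall progress of the two new bonds along with it. Here the calculation finds that the two members are about the same in the C3-C4 distance, the mean share of their change in bond order that the two forming bonds have made and the synchronicity, all at the transition state.

How do the two distances stand within each member? C3-C4 at the transition state of the methyl member, 2.53 Å, is longer than C1-C7, 2.20 Å. C3-C4 at the transition state of the trifluoromethyl member, 2.55 Å, is longer than C1-C7, 2.26 Å.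

And C1-C7, at the alkene carbon that carries no group? C1-C7 at the transition state of the trifluoromethyl member, 2.26 Å, is longer than that bond at the transition state of the methyl member, 2.20 Å.

Does the C1-C7 distance at the transition state go along with the barrier in this pair?

In this pair the lower barrier in electronic energy above the separated molecules at ωB97M-V/def2-TZVP//B3LYP-D3(BJ)/def2-SVP in the gas phase goes with the longer C1-C7 distance at the transition state.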